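`COc1ccc([C:2](=[O:5])[SiH3:1])cc1>>COc1ccc([C:2][O:5][SiH3:1])cc1`

`CC(C)(C)[C:2](=[O:5])[SiH3:1]>>CC(C)(C)[C:2][O:5][SiH3:1]`

The two reactions drawn here belong to one class: read from left to right, each is a 1,2-shift of silicon from carbon to oxygen in an acylsilane.

Both reactions share the same working end: a carbonyl carbon, C2, double-bonded to the oxygen O5 and single-bonded to the silicon Si1, which carries three hydrogens. Each starting molecule is a plain silyl ketone of this kind, with one further group on C2. The drawing reads the same way for both: Si1-O5 forms, Si1-C2 breaks, and C2-O5 drops to a single bond. The one group that is changed is that further group on C2. In the 4-methoxyphenyl member it is a benzene ring, joined to C2 through a ring carbon and bearing a methoxy group at the para position. In the tert-butyl member it is a carbon bearing three methyl groups, joined straight to C2. In each case the group sits directly on a reacting atom, the carbon whose bond to Si1 breaks, and none of its own bonds form or break. Each product is a carbene: C2 is left with two bonds, one to the varied group and one to O5, and O5 now carries the silyl group.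

Two barriers that lie 1.0 kcal/mol or less apart count as too close to call; the kind of energy and the medium stay the same throughout: electronic energy, in the gas phase; a barrier means, for both members, the height above the reactant at its lowest located minimum; no structure is optimised anew for either level: the geometries are those of B3LYP-D3(BJ)/def2-SVP.

At B3LYP-D3(BJ)/def2-SVP one finds a barrier of 33.9 kcal/mol for the 4-methoxyphenyl member and of 37.7 kcal/mol for the tert-butyl member, a gap of 3.8 kcal/mol with the 4-methoxyphenyl member as the lower.

For the 4-methoxyphenyl member the barrier at B3LYP-D3(BJ)/def2-TZVP is 30.2 kcal/mol, for the tert-butyl member it is 33.8 kcal/mol; the 4-methoxyphenyl member's is the lower by 3.6 kcal/mol.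

From B3LYP-D3(BJ)/def2-SVP to B3LYP-D3(BJ)/def2-TZVP the 4-methoxyphenyl member's barrier moves by -3.7 kcal/mol and the tert-butyl member's by -3.9 kcal/mol: the gap (the tert-butyl member's barrier less the 4-methoxyphenyl member's) goes from +3.8 kcal/mol to +3.6 kcal/mol and so moves by 0.2 kcal/mol.

Across 98 counted pairs of 80 reactions in this class, the same change of level moves a barrier by 3.5 kcal/mol in the median and a pair's gap by 0.2 kcal/mol, sizes without sign; eight of ten gaps move by 0.5 kcal/mol or less; where the gap is called at B3LYP-D3(BJ)/def2-SVP, in 60 pairs, the order holds at B3LYP-D3(BJ)/def2-TZVP in 57, turns in none and is too close to call in 3; this pair is one of those counted.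

Where a further pair of the class comes in, carry the gap over from B3LYP-D3(BJ)/def2-SVP to B3LYP-D3(BJ)/def2-TZVP unchanged and allow 0.5 kcal/mol, which covers eight cases of ten; against a gap's 0.2 kcal/mol, a barrier's own median move is 3.5 kcal/mol: twice as much or more; none of these numbers says how accurate either level is.

This pair's gap moves by 0.2 kcal/mol, within the allowance of 0.5 kcal/mol; and the order stands: the lower barrier is the 4-methoxyphenyl member's at B3LYP-D3(BJ)/def2-SVP and at B3LYP-D3(BJ)/def2-TZVP.

How often such an estimate holds was counted on some computed cases of the class; for further cases it may hold less often.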